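`[RhH2+:3]<-1<-2(<-[OH:8]C)(<-[P:5](c3ccccc3)(c3ccccc3)CC[P:7]1(c1ccccc1)c1ccccc1)<-[CH:2](=[CH2:4]2)c1[n:1]c2ccccc2n1C`

The organic partner is a terminal alkene, C2-C4, whose carbon C2 carries a benzimidazole ring with a methyl group on the ring nitrogen other than N1, and it sits side-on on Rh3 through both carbons. The step runs as follows: `[RhH2+:3]<-1<-2(<-[OH:8]C)(<-[P:5](c3ccccc3)(c3ccccc3)CC[P:7]1(c1ccccc1)c1ccccc1)<-[CH:2](=[CH2:4]2)c1[n:1]c2ccccc2n1C>>[RhH+:3]<-1([C@H:2]([CH3:4])c2[n:1]c3ccccc3n2C)(<-[P:7](CC[P:5]1(c1ccccc1)c1ccccc1)(c1ccccc1)c1ccccc1)<-[OH:8]C` What happens here is an insertion of an alkene into one rhodium-hydrogen bond of a cationic dihydride. Rh3 holds a further hydrogen beside H3, the atom that moves. The ligands on Rh3 at the start include bis(diphenylphosphino)ethane and methanol. Both geometries and energies were produced by OrbMol v2, a neural network potential. Forms with the ligands rearranged were not computed. The other steps of the cycle were not computed.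

The blind forecast, which saw the structures, the kind of step and a remark on the starting form and no number, took the metal for an electron-poor centre that left the alkene electrophilic, with the benzimidazole ring withdrawing electrons and making the unhindered terminal C4 receptive to hydride. It reasoned that the alkene needed no reorganisation, that the cost lay mainly in the shift of H3 to C4, and that the phenyl groups added only mild resistance as C2 settled onto the metal, which pointed to a small barrier. For the product it weighed a new carbon-hydrogen bond and a secondary alkyl bond at Rh3-C2, with C2 stabilised by the heteroaromatic ring, against the lost hydride bond and alkene back-donation, and it judged the exchange favourable. It noted, however, that the product was unsaturated, that a weak contact from the new methyl group or from N1 might recover a little, and that crowding at the secondary carbon limited the gain, which led it to commit to moderate exothermicity. It placed the saddle point fairly early, with H3 still firmly held and the bond to the metal stretched only mildly.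

At the start the alkene is already lined up with the bond from Rh3 to H3. OrbMol v2 imitates ωB97M-V/def2-TZVPD; a small network taught at that level on similar steps corrected its electronic energies. The whole holds one positive charge, and the counterion was left out. The measure is gas-phase electronic energy, from the first minimum. The insertion takes a climb of 2.4 kcal/mol to the saddle point. The barrier belongs to a single initial conformer. The guess for the barrier, 7.0 kcal/mol, ended up 4.6 kcal/mol too high. Counted from the start, the final form is 4.4 kcal/mol lower. On end minus start the forecaster gave -8.0 kcal/mol, which is 3.6 kcal/mol too low. In one direction, forward or back, the barrier lies near the method's error. Zero-point energy is missing from the electronic energies, while a hydrogen moves in this step.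

The geometry traces the same passage. C4-H3 forms while Rh3-H3 and Rh3-C4 turn into an agostic contact. Rh3-H3 runs from 1.57 Å through 1.62 Å at the top to 1.89 Å. The guess for Rh3-H3 in the transition structure, 1.68 Å, lay 0.06 Å too long. The saddle-point length of C4-H3 is left out, as the method fixes it less well. C4-H3 is 1.17 Å at the finish. In the final drawing C4 has become a methyl group and C2 an alkyl carbon bonded to Rh3, which keeps its further hydrogen, the methanol and both phosphorus atoms. The drawing leaves it out, but at the end H3 and C4 are still held by Rh3, an agostic contact. Rh3-C4 stands at 2.23 Å at the top, against 2.24 Å at the outset and 2.35 Å at the finish. C2-C4 is 1.38 Å at the outset, 1.42 Å at the top and 1.50 Å at the finish. Rh3-C2 goes from 2.17 Å at the top to 2.09 Å at the finish. Rh3-P7 moves from 2.37 Å at the outset to 2.32 Å at the top and to 2.22 Å at the finish. Rh3-P5 comes to 2.31 Å at the top, against 2.27 Å at the outset and 2.35 Å at the finish. H8 is the hydroxyl hydrogen of the methanol, and N1 is the ring nitrogen without a methyl group. The contact H8···N1 is 1.7 Å at all three points.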